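Start with what is drawn, class: `CC(=O)O/[CH:2]=[CH:5]/[C:1](C)=[CH2:9].O=[N+]([O-])[C:3]#[C:7]C(F)(F)F>>CC(=O)O[C@@H:2]1[CH:5]=[C:1](C)[CH2:9][C:7](C(F)(F)F)=[C:3]1[N+](=O)[O-]`. You have the diene `[CH2:9]=[C:1](C)/[CH:5]=[CH:2]/OC(C)=O` and the alkyne `O=[N+]([O-])[C:3]#[C:7]C(F)(F)F`. On the alkyne, C3 carries the nitro group and C7 carries the trifluoromethyl group. Now follow the diene chain: C2 is joined to C5, C5 to C1, and C1 to C9, a methylene end, with a methyl group on C1. Which bonds must form? Two of them, C9-C7 and C2-C3. The alkyne brings in C3 and C7, so a ring of six atoms closes, as you can see in the product `CC(=O)O[C@@H]1C=C(C)CC(C(F)(F)F)=C1[N+](=O)[O-]`.

What do we change? Just the group on C2, an atom that gains a bond. In the acetoxy member an oxygen sits on C2. In the methylthio member, `[CH2:9]=[C:1](C)/[CH:5]=[CH:2]/SC`, a sulfur sits there. The alkyne, the methyl group on C1 and the methylene end stay the same in both.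

What might that change do? The forecaster reasoned that the oxygen lone pair of the acetoxy group would be shared with the ester carbonyl and that its donation into the diene would be muted. The forecaster thought the sulfur lone pair of the methylthio group to be free, higher in energy and more polarizable. The methylthio diene should then have a higher occupied orbital, a smaller gap to the empty orbital of the alkyne and a better stabilized transition state. The forecaster expected the lower barrier for the methylthio member, and it guessed a size for the gap.

Energies are given in electronic energy at ωB97M-V/def2-TZVP//B3LYP-D3(BJ)/def2-SVP in the gas phase and a barrier is counted from the separated molecules, unless something else is named. The blind forecast that the methylthio member would have the lower barrier holds: the barrier in electronic energy above the separated molecules at ωB97M-V/def2-TZVP//B3LYP-D3(BJ)/def2-SVP in the gas phase for the methylthio member, 2.6 kcal/mol, is lower than that for the acetoxy member, 5.0 kcal/mol. On the size of the gap, the blind forecast of 2.5 kcal/mol for the gap by which the methylthio member would lie below the other, both barriers taken in electronic energy above the separated molecules at ωB97M-V/def2-TZVP//B3LYP-D3(BJ)/def2-SVP in the gas phase, came out 0.1 kcal/mol too large, which counts as a hit. In the calculation, the barrier in electronic energy above the separated molecules at ωB97M-V/def2-TZVP//B3LYP-D3(BJ)/def2-SVP in the gas phase of the methylthio member lies 2.4 kcal/mol below that of the acetoxy member.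

Now go to the transition states and take the two new bonds one at a time. The changed group sits on C2. The bond to ask about is therefore C2-C3. How long is it? In the optimised structures, C2-C3 at the transition state of the acetoxy member, 2.79 Å, is shorter than that bond at the transition state of the methylthio member, 2.94 Å. And the other new bond, C9-C7? Set it beside C2-C3 in each member: C9-C7 at the transition state of the acetoxy member, 2.22 Å, is shorter than C2-C3, 2.79 Å, and C9-C7 at the transition state of the methylthio member, 2.21 Å, is shorter than C2-C3, 2.94 Å.

How far has each bond come? Bond orders are Wiberg bond orders in the IAO basis, at B3LYP-D3(BJ)/def2-SVP. At the transition state of the acetoxy member, C9-C7 is further along than C2-C3, and C9-C7 is further along than C2-C3 at the transition state of the methylthio member. Now compare the two members: the two members are about the same in the C9-C7 distance, the share of its change in bond order that C9-C7 has made and the share of its change in bond order that C2-C3 has made, all at the transition state. Where on the path do they stand? The transition state is early in both members.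

Where does the step end? For the two ring products, the calculation finds that the reaction energy in electronic energy between the separate, relaxed molecules of the two sides at ωB97M-V/def2-TZVP//B3LYP-D3(BJ)/def2-SVP in the gas phase for the methylthio member, -87.5 kcal/mol, is lower than that for the acetoxy member, -85.5 kcal/mol. You can also look at a second set of computed barriers: the barrier in electronic energy above the separated molecules at B3LYP-D3(BJ)/def2-SVP in the gas phase for the methylthio member, -6.1 kcal/mol, is lower than that for the acetoxy member, -3.3 kcal/mol.

How does the barrier go with the C2-C3 distance at the transition state?

In this pair the lower barrier in electronic energy above the separated molecules at ωB97M-V/def2-TZVP//B3LYP-D3(BJ)/def2-SVP in the gas phase goes with the longer C2-C3 distance at the transition state.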